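In the reaction as drawn, `CO[C:9]1=[C:8](OC)[C@H:4](c2ccco2)[C:6]1=O>>CO[C:9](/[C:8](OC)=[CH:4]/c1ccco1)=[C:6]=O`, methoxy groups sit on C9 and on C8, C4 carries a furyl group and one hydrogen, and C6 carries the carbonyl oxygen. The step drawn here, read from left to right, is an electrocyclic ring opening of a cyclobutenone to a vinylketene. On the left stands a four-membered carbon ring made of C9, C8, C4 and C6, with a double bond between C9 and C8 and a ketone carbon, C6, bonded to both C9 and C4. C4 is the one saturated ring carbon and the one stereocentre of the drawing. On the right stands an open chain: C6 is the central carbon of the ketene unit, between its oxygen and C9, and C8 and C4 make up the vinyl part. The C6-C4 bond breaks, and no bond appears between a new pair of atoms. C6-C9 rises to a double bond, C8-C4 rises to a double bond, and C9-C8 drops to a single bond. In the product as drawn, C9 and the furyl group stand on opposite sides of C8-C4, and C4 is a stereocentre no longer. The comparison is of electronic energies in the gas phase; one set of geometries, optimised at B3LYP-D3(BJ)/def2-SVP, serves both levels; a reaction energy is the difference between the minima at the two ends of the path. At B3LYP-D3(BJ)/def2-SVP this step's reaction energy is 10.8 kcal/mol; at B3LYP-D3(BJ)/def2-TZVP it is 9.1 kcal/mol: the reaction energy shifts by -1.7 kcal/mol. Over 127 counted steps of this class, shifts run from -2.2 kcal/mol to -1.0 kcal/mol in eight cases of ten, with a median of -1.7 kcal/mol; among those counted, this step lies inside that span. On a further step of the class, take 1.7 kcal/mol off its reaction energy at B3LYP-D3(BJ)/def2-SVP to estimate the one at B3LYP-D3(BJ)/def2-TZVP, with a margin of 0.7 kcal/mol, that span's farthest reach from its median; it is the shift's spread that the margin measures: how near either level comes to the true value is another matter. On this step 10.8 kcal/mol less 1.7 kcal/mol gives 9.1 kcal/mol, which is the value computed at B3LYP-D3(BJ)/def2-TZVP to the tenth.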